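`CC(=O)[CH:7]=[N+:5]=[N-:6].C/[CH:9]=[CH:4]/C`

Let us start at the board with a ring of five atoms: C7, N5, N6, C4 and C9, joined in that order and closed by a bond from C9 back to C7. All the bonds we follow in this reaction lie in that ring. Three of its atoms come from `CC(=O)[CH:7]=[N+:5]=[N-:6]`, where C7 carries the acetyl group and N5 stands between C7 and the terminal N6. The other two come from `C/[CH:9]=[CH:4]/C`, where C4 and C9 are the two alkene carbons, each with one methyl group.

Now we write out the whole change: `CC(=O)[CH:7]=[N+:5]=[N-:6].C/[CH:9]=[CH:4]/C>>CC(=O)[C@H:7]1[N:5]=[N:6][C@@H:4](C)[C@@H:9]1C`. Two new bonds form, C7-C9 and N6-C4. C7-N5 drops to a single bond, and C9-C4 drops to a single bond as well.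

Here is the fork. Path 2 leads to `CC(=O)[C@H:7]1[N:5]=[N:6][C@@H:4](C)[C@@H:9]1C`, and path 1 leads to `CC(=O)[C@H:7]1[N:5]=[N:6][C@H:4](C)[C@H:9]1C`. Read atom by atom, the two drawings have the same connections. They differ in the stereo marks at C4 and C9, and C7 carries the same mark in both. The bonds give us no way to tell the routes apart, and we call them by name alone: path 2 and path 1.

That leaves some questions for the board. On each path, how far has C7-C9 come at the saddle point, and how far has N6-C4 come? How high is each barrier? Do the two paths part ways in their transition states, and do they part ways in their products?

Before any energies go up, we fix our terms. Unless something else is named, an energy here is an electronic energy at ωB97M-V/def2-TZVP on geometries from B3LYP-D3(BJ)/def2-SVP in the gas phase, and a barrier is counted from the separated molecules. For the progress of a bond, the bond orders are of Wiberg's kind, in the IAO basis, at B3LYP-D3(BJ)/def2-SVP.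

We take path 2 and walk to its saddle point, where the reacting atoms form a ring of five atoms and the acetyl C=O is s-trans to the C7-N5 bond. Which of the two new bonds has come further there? In the calculation, N6-C4 and C7-C9 are about equally far along at the transition state of path 2.

Now the same walk along path 1, again with a ring of five reacting atoms and again with the acetyl C=O s-trans to C7-N5. We put the same question to C7-C9 and N6-C4. N6-C4 and C7-C9 are about equally far along at the transition state of path 1.

Where along the reaction do these two saddle points stand? The transition state is early in both paths.

Now the heights of the two saddle points. The barrier in electronic energy above the separated molecules at ωB97M-V/def2-TZVP//B3LYP-D3(BJ)/def2-SVP in the gas phase on path 2, 20.7 kcal/mol, and that on path 1, 21.1 kcal/mol, are about the same. Written as a gap on the board, the barrier in electronic energy above the separated molecules at ωB97M-V/def2-TZVP//B3LYP-D3(BJ)/def2-SVP in the gas phase of path 1 and that of path 2 lie 0.4 kcal/mol apart, which counts as about the same. For the fork as a whole, path 2 and path 1 lie too close to name a winner.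

What tells the two saddle points apart in structure? We look once more at the two forming bonds, by distance and by bond order. The two paths are about the same in the C7-C9 distance, the N6-C4 distance, the share of its change in bond order that C7-C9 has made and the share of its change in bond order that N6-C4 has made, all at the transition state.

Now we move along to the products at the end of each path. The reaction energy in electronic energy between the separate, relaxed molecules of the two sides at ωB97M-V/def2-TZVP//B3LYP-D3(BJ)/def2-SVP in the gas phase on path 1, -31.4 kcal/mol, is higher than that on path 2, -33.4 kcal/mol.

One more pair of numbers goes on the board, from the method that gave us the structures. The barrier in electronic energy above the separated molecules at B3LYP-D3(BJ)/def2-SVP in the gas phase on path 2, 16.7 kcal/mol, and that on path 1, 16.9 kcal/mol, are about the same.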